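The forecaster could see the two drawn structures, the list of bonds that change, and the method that was asked about. It could see no geometry of the saddle point and no energy. The reactant is `C[O:7][NH:6][C:4](C)(C)[CH3:9]` and the product is `C[O:7][C:4](C)(C)[NH:6][CH3:9]`. In the reactant N6 carries a hydrogen, the methoxy oxygen O7 and the carbon C4, and C4 carries three methyl groups, one of them C9. In the product C4 holds O7 and N6, and C9 sits on N6. Between the two pictures C4-C9 breaks and N6-O7 breaks, while C9-N6 forms and C4-O7 forms. The four reacting atoms make a ring of four at the transition state, and everything happens inside one molecule.

The forecaster reasoned that a weak nitrogen-oxygen bond would be exchanged for a strong carbon-oxygen bond. It reasoned that the carbon-carbon bond would be exchanged for a carbon-nitrogen bond of like strength, so the product should be the more stable side. The forecaster thought that the two remaining methyl groups on C4 should help to carry positive character there. It reasoned that the lone pairs on nitrogen and oxygen could help as well. The forecaster argued that a double shift around four atoms would force poor orbital overlap. It thought that a methyl group should be a poor bridging group, so the barrier was expected to be high in spite of the driving force. The forecaster judged that a strong driving force and a demanding geometry should balance, and that the transition state would therefore be central. Both breaking bonds were expected to be clearly stretched at that point, with the methyl group partly bonded to nitrogen.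

Now to the saddle point itself. The calculation gives lengths of 2.11 Å for C4-C9 and 2.08 Å for N6-O7 and 2.00 Å for C9-N6 and 2.26 Å for C4-O7 at the transition state. Distances alone do not say how much bonding is left, and for that a convention is needed: charges are IAO charges and bond orders are Wiberg bond orders in the IAO basis, at B3LYP-D3(BJ)/def2-SVP on the data set's geometries. For the two breaking bonds the calculation gives a C4-C9 bond order of 0.34 at the transition state and an N6-O7 bond order of 0.31. On how much of its change each has made: C4-C9 has made 66% of its change in bond order, and N6-O7 has made 71% of its change in bond order. For the two forming bonds, C9-N6 has made 37% of its change in bond order, and C4-O7 has made 16% of its change in bond order. Over the whole ring, the four forming and breaking bonds have made 48% of their change in bond order on average. The charges speak to the question of positive character at the central carbon: the calculation finds C4 with a charge of 0.33 e and O7 with a charge of -0.62 e.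

The next question is how high the saddle point stands. A word on the convention: unless something else is named, an energy here is an electronic energy at B3LYP-D3/TZVP in the gas phase, and a barrier is counted from the reactant as the data set optimised it on its own. The saddle point and the energies, at B3LYP-D3/TZVP, come from the RGD1 data set, which assigned the saddle point to this reaction with a trained classifier and reports no path followed from it at a DFT level; ours, on the data set's geometries, are the bond orders and charges, at B3LYP-D3(BJ)/def2-SVP. The data set lists this step in the opposite direction: the side told here as the reactant is the one that it lists as the product, and the barrier told here is counted from the data set's own energies of the saddle point and of that side. For the step as told here the calculation gives a barrier of 76.1 kcal/mol in electronic energy at B3LYP-D3/TZVP in the gas phase (above the reactant as the data set optimised it on its own). For the balance between the two sides it gives a reaction energy in electronic energy at B3LYP-D3/TZVP in the gas phase (between the molecules of the two sides, each as the data set optimised it on its own) that comes to -25.4 kcal/mol. For the way back it gives a reverse barrier in electronic energy at B3LYP-D3/TZVP in the gas phase (above the product as the data set optimised it on its own) that comes to 101.5 kcal/mol.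

That leaves the four items to be checked one by one. On the height: the blind forecast of 58.0 kcal/mol for the barrier in electronic energy at B3LYP-D3/TZVP in the gas phase (above the reactant as the data set optimised it on its own) came out 18.1 kcal/mol too low. On the carbon-carbon bond that breaks: the blind forecast of 2.10 Å for C4-C9 at the transition state came out 0.01 Å too short, which counts as a hit. On the nitrogen-oxygen bond: the forecast of 1.85 Å for N6-O7 came out 0.23 Å too short. On the look of the saddle point: the blind forecast that the transition state would be central holds: the transition state is central.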